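At the reactant end of the path stand the nitrone `CC[N+:3](=[CH2:6])[O-:7]` and the alkyne `N#Cc1cccc([C:9]#[CH:1])c1`. The product as drawn is `CC[N:3]1[CH2:6][CH:1]=[C:9](c2cccc(C#N)c2)[O:7]1`. The step drawn here, read from left to right, is a 1,3-dipolar cycloaddition of a nitrone to an alkyne.

In the nitrone, N3 carries the ethyl group and is joined to the methylene carbon C6 by a double bond and to O7 by a single bond. N3 is drawn with a plus sign and O7 with a minus sign. In the alkyne, C1 is the terminal carbon with its hydrogen, and C9 is attached to a benzene ring that bears a cyano group in the meta position.

Two bonds form, C6-C1 and O7-C9, and each joins one end of the nitrone to one end of the alkyne. C6-N3 drops to a single bond. C1-C9, a triple bond as drawn, becomes a double bond. In the product, C1 keeps its hydrogen and C9 keeps the ring. The product holds a ring of five atoms: N3, C6, C1, C9 and O7. The ethyl group and the cyano group are drawn alike on both sides.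

For the numbers that come now, unless the sentence names something else, read every energy as electronic energy at B3LYP-D3(BJ)/def2-SVP in the gas phase and every barrier as measured from the complex of the two partners. Throughout, charges are IAO charges and bond orders are Wiberg bond orders in the IAO basis. Where do C6, C1, O7 and C9 stand close to the reactant end? 1% of the way along the stretch of the path in which the bonds change, the electronic energy at B3LYP-D3(BJ)/def2-SVP in the gas phase lies 6.0 kcal/mol above the complex of the two partners; C6-C1 measures 2.65 Å (bond order 0.06), O7-C9 measures 2.58 Å (0.05).

How high is the barrier on this path? The calculation arrives at a barrier that comes to 13.8 kcal/mol in electronic energy above the complex of the two partners at B3LYP-D3(BJ)/def2-SVP in the gas phase. Beside it stands a barrier that comes to 17.5 kcal/mol in electronic energy above the complex of the two partners at ωB97M-V/def2-TZVP//B3LYP-D3(BJ)/def2-SVP in the gas phase.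

Where does the transition state lie? 36% of the stretch of the path in which the bonds change lies before the transition state.

How far have the bond changes come at that saddle point? Judged by how far the bond changes have come at the transition state, 31% on average (under 40% early, over 60% late), the transition state is early; the per cent of the stretch says where it lies on the way, which is another measure.

Which of the two new bonds, C6-C1 or O7-C9, has come further at the transition state? C6-C1 is further along than O7-C9 at the transition state.

Do the two new bonds change together or one after the other? Along the path C6-C1 changes before O7-C9. Each bond has its own midpoint on the way: C6-C1 reaches half of its change at 42% of the stretch of the path in which the bonds change, and O7-C9 reaches half of its change at 65% of that stretch.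

The atoms to look at next are again C6 and C1, then O7 and C9. 74% of the way along the stretch of the path in which the bonds change, the electronic energy at B3LYP-D3(BJ)/def2-SVP in the gas phase lies 6.3 kcal/mol below the complex of the two partners; C6-C1 measures 1.58 Å (bond order 0.92), O7-C9 measures 1.87 Å (0.64).

The path goes on beyond the point at 74% of that stretch: the energy there is still 36.8 kcal/mol above the minimum at the product end of the path. The step has a reaction energy that comes to -43.1 kcal/mol in electronic energy between the minima at the two ends of the path at B3LYP-D3(BJ)/def2-SVP in the gas phase.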